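A: The forecaster reasoned from this drawing alone: `CC(C)(C)n1nnnc1[C@@H](c1cccc2ccccc12)[N:2](CCC[CH2:3][Br:7])CCNc1ccnc2cc(Cl)ccc12>>CC(C)(C)n1nnnc1[C@@H](c1cccc2ccccc12)[N+:2]1(CCNc2ccnc3cc(Cl)ccc23)CCC[CH2:3]1.[Br-:7]`. The forecaster reasoned that a neutral molecule turning into separated charges would have to pay for those charges at the saddle point. It expected only attraction inside the ion pair to offset that cost.

B: What does the drawing show?

A: As drawn, the step is a ring closure in which an amine displaces bromide from its own chain.

B: Which atoms are involved?

A: N2 is a tertiary nitrogen, and C3 carries Br7 at the far end of a four-carbon chain. N2-C3 forms and C3-Br7 breaks. The ring in the product has five atoms.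

B: What would help that closure?

A: The forecaster expected bromide to leave readily from a fairly weak carbon-halogen bond. It reasoned that a five-membered closure would also be favourable. It thought the large molecule might help to carry the growing charge.

B: And what would work against it?

A: The forecaster argued that the substituent on N2 would hinder the attack. It expected the tetrazole to weaken the nucleophilicity of N2. It reasoned that the short tether would keep the attack somewhat off a straight line. The forecaster judged that these factors would balance in one figure for the barrier.

B: What would that mean for the two bonds?

A: The forecaster reasoned that charge separation would need a long stretch of C3-Br7 before the ion pair gained stabilization. It expected N2-C3 to be fairly advanced and slightly long because of the hindrance.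

B: Then to the calculation. What stands behind its numbers?

A: Both energies and geometries come from a neural network potential, OrbMol v2. For the energies, the scale is gas-phase free energy (Grimme's treatment of low modes, at 298 K and 1 atm), from the path's first minimum, unless said otherwise.

B: How high is the climb?

A: The computation shows a barrier of 32.0 kcal/mol. The blind guess of 24.0 kcal/mol for the barrier lay 8.0 kcal/mol too low. The path started from a single initial conformer.

B: And the energy of the whole step?

A: Next comes a reaction energy of 6.3 kcal/mol from start to end of the path, where the products lie together as an ion pair.

B: How far have the two bonds changed at the saddle point?

A: Bond orders are Wiberg values, taken from GFN2-xTB. The saddle point shows N2-C3 with a bond order of 0.37 in the transition structure and C3-Br7 with a bond order of 0.52.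

B: Now the lengths, with the breaking bond.

A: The reactant has C3-Br7 measuring 1.95 Å at the start of the path. The optimised saddle point has C3-Br7 measuring 2.53 Å in the transition structure. The forecast of 2.52 Å for C3-Br7 proved 0.01 Å too short.

B: And the new bond?

A: The product has an N2-C3 length of 1.52 Å in the path's last minimum. The saddle point shows N2-C3 of length 1.99 Å in the transition state. The guess of 2.08 Å for N2-C3 came out 0.09 Å too long. The potential imitates ωB97M-V in def2-TZVPD. The reaction energy is uphill only because nothing solvates the ions in the gas phase: in a polar solvent such a ring closure runs downhill, to the ammonium salt.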